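`COC(=O)[C:7](S(C)(=O)=O)=[N+:5]=[N-:2].Br[C:1]#[CH:4]`

The bonds to be made are C7-C4 and N2-C1, in the step `COC(=O)[C:7](S(C)(=O)=O)=[N+:5]=[N-:2].Br[C:1]#[CH:4]>>COC(=O)[C@@:7]1(S(C)(=O)=O)[N:5]=[N:2][C:1](Br)=[CH:4]1`. C7 carries the ester group and the methylsulfonyl group, C1 carries the bromine, and C4 carries a hydrogen. With C7-C4 and N2-C1 in place, the atoms C7, N5, N2, C1 and C4 make a ring of five. No bond breaks as drawn. Instead, C7-N5 drops to a single bond, and C4-C1, a triple bond on the left of the arrow, is a double bond on the right. The step drawn here, read from left to right, is a 1,3-dipolar cycloaddition of a diazo compound to an alkyne.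

On which structures do the energies of this step rest? The saddle point and the minima on both sides were optimised at B3LYP-D3(BJ)/def2-SVP, and at that saddle point the reacting atoms form a ring of five atoms. Every other level named in this text is a single point on those same structures. Two questions stay open: what does each single point do to the barrier, and what barrier does each level then state? The level is B3LYP-D3(BJ)/def2-SVP in the gas phase, the energies are given in electronic energy and a barrier is counted from the separated molecules, unless something else is named.

What does a single point do to the barrier? Keep the structures as they stand and take the energies anew, one level after another. With B3LYP-D3(BJ)/def2-SVP as the reference, B3LYP/6-31G(d)//B3LYP-D3(BJ)/def2-SVP gives a barrier, counted from the separated molecules, that is 6.5 kcal/mol higher, in electronic energy in the gas phase. A separate question concerns the dispersion term within the geometry's own level. At B3LYP-D3(BJ)/def2-SVP, in electronic energy, the D3(BJ) dispersion term lowers the barrier, counted from the separated molecules, by 8.0 kcal/mol. Now the remaining single points, and the next of them carries a new name. With B3LYP-D3(BJ)/def2-SVP as the reference, ωB97M-V/def2-TZVP//B3LYP-D3(BJ)/def2-SVP gives a barrier, counted from the separated molecules, that is 5.5 kcal/mol higher, in electronic energy in the gas phase. Two further single points share one name and differ in basis set. Taking the first of them, with B3LYP-D3(BJ)/def2-SVP as the reference, ωB97X-D/def2-SVP//B3LYP-D3(BJ)/def2-SVP gives a barrier, counted from the separated molecules, that is 4.6 kcal/mol higher, in electronic energy in the gas phase. Taking the second, with B3LYP-D3(BJ)/def2-SVP as the reference, ωB97X-D/def2-TZVP//B3LYP-D3(BJ)/def2-SVP gives a barrier, counted from the separated molecules, that is 8.1 kcal/mol higher, in electronic energy in the gas phase.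

What, then, is the barrier itself at each of these levels? Level after level on the same structures (the saddle point and the minima on both sides, from B3LYP-D3(BJ)/def2-SVP), the barrier in electronic energy above the separated molecules in the gas phase reads 15.9 kcal/mol at B3LYP-D3(BJ)/def2-SVP, 22.4 kcal/mol at B3LYP/6-31G(d), 23.9 kcal/mol at B3LYP/def2-SVP, 21.4 kcal/mol at ωB97M-V/def2-TZVP, 20.5 kcal/mol at ωB97X-D/def2-SVP and 24.0 kcal/mol at ωB97X-D/def2-TZVP.

And what does each level state for the whole step, from the separate molecules to the closed ring? The geometry's own level comes first, with a reaction energy that comes to -53.4 kcal/mol in electronic energy between the separate, relaxed molecules of the two sides at B3LYP-D3(BJ)/def2-SVP in the gas phase. The first single point yields a reaction energy that comes to -47.9 kcal/mol in electronic energy between the separate, relaxed molecules of the two sides at B3LYP/6-31G(d)//B3LYP-D3(BJ)/def2-SVP in the gas phase. Beside it stands a reaction energy that comes to -45.3 kcal/mol in electronic energy between the separate, relaxed molecules of the two sides at B3LYP/def2-SVP//B3LYP-D3(BJ)/def2-SVP in the gas phase. The new name brings a reaction energy that comes to -51.0 kcal/mol in electronic energy between the separate, relaxed molecules of the two sides at ωB97M-V/def2-TZVP//B3LYP-D3(BJ)/def2-SVP in the gas phase. Then comes a reaction energy that comes to -56.3 kcal/mol in electronic energy between the separate, relaxed molecules of the two sides at ωB97X-D/def2-SVP//B3LYP-D3(BJ)/def2-SVP in the gas phase. The closing entry is a reaction energy that comes to -48.4 kcal/mol in electronic energy between the separate, relaxed molecules of the two sides at ωB97X-D/def2-TZVP//B3LYP-D3(BJ)/def2-SVP in the gas phase.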